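How far can the median of a class stand in for one of its members? The question has to be put to a case whose structures are in view, so the structures come before anything else.

The reactant is `[H]/N=[CH:5]/[N+:8]([N-:3]C)=[CH2:1]` and the product is `[H]/N=[CH:5]/[N:3](C)[N:8]=[CH2:1]`. In the reactant N8 carries a formal positive charge and three neighbours: the methylene carbon C1, the imine carbon C5 and the nitrogen N3. N3 carries the formal negative charge and a methyl group. In the product C5 is bonded to N3, and N8 keeps only N3 and C1 as neighbours; the formal charges are gone. Read off the drawings, N3-C5 forms and C5-N8 breaks. The carbon C5 moves from one nitrogen to its neighbour.

What makes this reaction a member of a class, and over which reactions are the numbers of that class counted? The class is defined by the bonds that form, break and change their bond order (N3-C5 forms, C5-N8 breaks, and C1-N8 changes its bond order), by one reactant molecule and by the RGD1 data set, computed anew at B3LYP-D3(BJ)/def2-SVP; nothing else is shared by rule. The numbers of the class are counted over 38 of the reactions of this class from the RGD1 data set that we have computed anew, each with a path of our own that joins its two ends.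

Before a barrier is borrowed from such a set, the convention of the energies must be fixed: barriers are counted from the minimum at the reactant end of the path; unless something else is named they are given in electronic energy, in the gas phase, at ωB97M-V/def2-TZVP//B3LYP-D3(BJ)/def2-SVP.

The sceptic's next question is how close a borrowed median comes when it is tried on the members themselves. The test gives a mean absolute error of 16.0 kcal/mol for the card's own estimate of the barrier in electronic energy (the median of the other members), each member left out in turn.

Where does the anchor lie, and how wide is the spread around it? The count over the members yields a median barrier of the class of 57.8 kcal/mol in electronic energy above the minimum at the reactant end of the path. At one edge of the spread stands a 10th-percentile barrier of the class of 24.8 kcal/mol. At the other edge stands a 90th-percentile barrier of the class of 72.7 kcal/mol.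

What does the card then say for this reaction, and how does that compare with its own saddle point? Here the class card's estimate of 58.4 kcal/mol for the barrier in electronic energy above the minimum at the reactant end of the path at ωB97M-V/def2-TZVP//B3LYP-D3(BJ)/def2-SVP in the gas phase, made without this reaction, came out 22.5 kcal/mol too high.

What is the number against which the estimate was held? For this reaction the calculation finds a barrier of 35.9 kcal/mol in electronic energy above the minimum at the reactant end of the path at ωB97M-V/def2-TZVP//B3LYP-D3(BJ)/def2-SVP in the gas phase. And where does the path end? The product end brings a reaction energy of -31.3 kcal/mol in electronic energy between the minima at the two ends of the path at ωB97M-V/def2-TZVP//B3LYP-D3(BJ)/def2-SVP in the gas phase. As to where the saddle point lies along the path, the transition state is early.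

Energies are one thing to borrow from a class; can lengths be borrowed too? The spread has to be known here as well. For the breaking bond the set shows a 10th-percentile C5-N8 length of 1.58 Å at the transition states of the class and a 90th-percentile C5-N8 length of 2.02 Å. For the forming bond the upper edge is a 90th-percentile N3-C5 length of 2.02 Å.

How do the card's lengths stand for this case? For the forming bond, the class card's estimate of 1.73 Å for N3-C5 at the transition state, made without this reaction, came out 0.01 Å too long. For the breaking bond, the class card's estimate of 1.75 Å for C5-N8 at the transition state, made without this reaction, came out 0.19 Å too long. At the optimised saddle point itself, N3-C5 at the transition state, 1.72 Å, is longer than C5-N8, 1.56 Å.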